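Student: What has to happen at the labelled atoms of `[CH:1]#[N+:2][NH-:3].C[C:9]#[C:4]c1ccccc1>>C[c:9]1[nH:3][n:2][cH:1][c:4]1-c1ccccc1`, and how high is the barrier of this step?

Tutor: Two bonds have to be made, C1-C4 and N3-C9, and every bond drawn in the reactants is still there in the product. The step drawn here, read from left to right, is a 1,3-dipolar cycloaddition of a nitrile imine to an alkyne. One reactant, `[CH:1]#[N+:2][NH-:3]`, is a chain of three atoms. C1 carries one hydrogen and a triple bond to N2, N2 bears the formal positive charge, and N3 bears the formal negative charge and one hydrogen. The other reactant, `C[C:9]#[C:4]c1ccccc1`, is an alkyne with a triple bond between C4 and C9; a phenyl group stands on C4 and a methyl group on C9. Of the two ends of the chain, C1 takes the phenyl-bearing carbon and N3 the methyl-bearing carbon. The product `C[c:9]1[nH:3][n:2][cH:1][c:4]1-c1ccccc1` is a five-membered ring that runs C9, N3, N2, C1, C4. C1-N2 and C4-C9, each drawn triple on the left, are ring bonds there. The product as drawn carries no formal charge on N2 or N3.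

Nothing was optimised in a solvent model: the gas-phase geometries are kept, and the energy in such a model is computed on them as they are; the zero of every barrier is the separated molecules; the barriers told here are electronic energies, all at B3LYP-D3(BJ)/def2-SVP. The barrier of this step is 8.6 kcal/mol in the gas phase, 11.4 kcal/mol in a conductor-like polarizable continuum model of acetonitrile: the change of medium shifts the barrier by +2.8 kcal/mol. Across the 341 steps counted in this class, the barrier shifts by a median of +2.1 kcal/mol, in eight of ten steps by +1.3 kcal/mol to +3.1 kcal/mol; this step is one of the counted; it lies within that span. Where a further step of this class comes in, the estimate of the barrier in the conductor-like model of acetonitrile is the value in the gas phase plus 2.1 kcal/mol, the margin being 1.0 kcal/mol, the farthest that the span runs from its median; the margin tells how well the one medium's barrier can stand in for the other's, nothing on the continuum model's accuracy. Taking this step as the case, 8.6 kcal/mol plus 2.1 kcal/mol is 10.7 kcal/mol, beside 11.4 kcal/mol computed in the conductor-like model of acetonitrile; the two lie 0.7 kcal/mol apart, inside the margin; with nothing added the gap would be 2.8 kcal/mol.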